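`[H]/[N:6]=[C:2](\C)[CH2:9][C:4](N)=O`

Reading the starting material from the imine end: C2 carries a methyl group and a double bond to N6, N6 carries one hydrogen, and the neighbouring methylene carbon C9 links C2 to C4, the carbon of a primary amide group with its oxygen and its amino group: `[H]/[N:6]=[C:2](\C)[CH2:9][C:4](N)=O>>C[C:2]([NH:6][C:4](N)=O)=[CH2:9]`. A carbon-nitrogen bond forms, a carbon-carbon bond breaks, a carbon-carbon single bond becomes a double bond and a carbon-nitrogen double bond becomes a single bond: this pattern the step shares with the other members of its class, steps that start from one molecule, all from a public data set, all recomputed at one level. The class takes in which changing bonds share an atom and leaves out all else in a structure; in size the members go up to 10 non-hydrogen atoms.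

The starting material is one open chain of four carbons, with the imine on the second carbon and the amide at the far end. C4 is the atom that changes partner: C9-C4 breaks, and C4-N6 forms. C2-N6 drops to a single bond, and C9-C2 rises to a double bond. At the saddle point C2, N6, C4 and C9 make up a ring of four atoms. New in the product are a urea unit, with N6 and the amino group both on the carbonyl carbon C4, and a terminal alkene, with C9 as a methylene end on C2, which now bears N6 through a single bond.

In this class one molecule passes through the saddle point; level, geometries and harmonic frequencies: B3LYP-D3(BJ)/def2-SVP, gas phase; both barriers count from the minimum at the reactant end of the path. No vibration is ever at rest; what all of them keep at absolute zero is the zero-point energy, and its change enters the barrier. This step's barrier is 62.0 kcal/mol in electronic energy and 59.4 kcal/mol with zero-point energy: a correction of -2.6 kcal/mol. Over 281 counted steps of the class: a median correction of -2.1 kcal/mol, -3.2 kcal/mol to -1.4 kcal/mol for four in five; this step's correction lies inside that range. With only the electronic barrier of a further step in hand: take off 2.1 kcal/mol, keep 1.1 kcal/mol as margin; at least four of five counted steps lay inside. Applied here the rule yields 59.9 kcal/mol, the calculation 59.4 kcal/mol; that leaves 0.5 kcal/mol, which is inside the margin.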